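The question is which bonds change in the step `Clc1ccc([C:8]2(c3ccc(Cl)cc3)[N:9]=[N:6][CH2:1][S:7]2)cc1>>Clc1ccc([C-:8](c2ccc(Cl)cc2)[S+:7]=[CH2:1])cc1.[N:9]#[N:6]`, and how the calculation treats its two sides.

Two para-chlorophenyl groups sit on C8, which has S7 and N9 as its ring neighbours, while C1 is a methylene group between S7 and N6; the reactant is `Clc1ccc(C2(c3ccc(Cl)cc3)N=NCS2)cc1`, and the products are `C=[S+][C-](c1ccc(Cl)cc1)c1ccc(Cl)cc1` and `N#N`.

As drawn, from left to right, this step is a loss of dinitrogen from a 2,5-dihydro-1,3,4-thiadiazole to a reactive thiocarbonyl ylide, which goes on to a thiirane in the Barton-Kellogg olefination.

The reactant is neutral and holds one five-membered ring with one sulfur, two nitrogens and two carbons. N9 and N6 share a double bond, and neither nitrogen carries a hydrogen. C8 carries no hydrogen either, and C1 carries two. One product is an open chain: C1 is a methylene end with a double bond to S7, S7 bears a formal positive charge, and C8 bears a formal negative charge and holds both aryl groups. The other product is dinitrogen, built from N9 and N6 alone. Two bonds break in this step: C1-N6 is lost and N9-C8 is lost. No bond joins a new pair of atoms. C1-S7 is drawn single in the reactant and rises to a double bond. N6-N9 rises to a triple bond. The formal charges on S7 and C8 are new on the product side, and they cancel within the open chain.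

The geometries come from B3LYP-D3(BJ)/def2-SVP and stay the same at both levels; reaction energies are differences between the separate, relaxed molecules of the two sides; the energies are electronic, in the gas phase. For this step the calculation gives a reaction energy of -3.8 kcal/mol at M06-2X/def2-TZVP and of 0.4 kcal/mol at ωB97M-V/def2-TZVP: the reaction energy shifts by +4.2 kcal/mol; so the reaction energy changes sign with the level. In this class, with 31 steps counted, the median shift is +3.5 kcal/mol, with eight of ten between +2.2 kcal/mol and +4.1 kcal/mol; this step is among those counted and lies over that span. Given a further step of the class, its reaction energy at M06-2X/def2-TZVP plus 3.5 kcal/mol stands for the one at ωB97M-V/def2-TZVP, usually to within 1.3 kcal/mol, as far as that span reaches from the median; such a margin covers the move from one level to the other and says nothing of the error left at the second. Worked on this step, -3.8 kcal/mol plus 3.5 kcal/mol makes -0.3 kcal/mol; the value computed at ωB97M-V/def2-TZVP is 0.4 kcal/mol; the two values lie 0.7 kcal/mol apart, inside the margin; a step beyond the span's end nearer the median can still lie inside the margin, which is the span's longer side.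

How often such an estimate holds was counted on some computed cases of the class; for further cases it may hold less often.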